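A: Here is the step: `C[C:1](=[CH2:4])[CH:2](N)[CH:3](C)[NH2:6]>>[H]/[N:6]=[CH:3]\C.C[C:1]([CH3:4])=[CH:2]N`. The forecaster thought at once of a ring of six reacting atoms, in which H6 would be handed from N6 to C4.

B: What do the drawn structures say by themselves?

A: In the reactant `C[C:1](=[CH2:4])[CH:2](N)[CH:3](C)[NH2:6]`, N6 carries H6 and sits on C3. C3 is bonded to C2, which bears an amino group. C1 carries a methyl group and the methylene end C4. On the product side there are two molecules, `[H]/[N:6]=[CH:3]\C` and `C[C:1]([CH3:4])=[CH:2]N`. C4-H6 forms, H6-N6 breaks, C2-C3 breaks. C3-N6 rises to a double bond, C1-C2 rises to a double bond, and C4-C1 drops to a single bond.

B: How did the forecaster come to a barrier?

A: The forecaster reasoned that a nitrogen-bound hydrogen would be a reluctant one to give away. It reasoned that the plain parent case should therefore be hard. The amino group on C2 was expected to help, since it would end up next to the new double bond and should weaken C2-C3. The forecaster thought that the methyl groups on C1 and C3 would help as well. It reasoned too that a bond between two amine-bearing carbons should be weak, and that the functional would give rather low barriers for this kind of step. The forecaster concluded that the barrier should be marked down from the parent case.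

B: And the geometry?

A: The forecaster expected C2-C3 to be strongly stretched, because the amino group would assist the cleavage. H6 was expected to be partly transferred, shared between N6 and C4 and somewhat closer to N6. With both breaking bonds stretched, the forecaster judged that the transition state should be late.

The saddle point and the energies are the RGD1 data set's: electronic energies at B3LYP-D3/TZVP in the gas phase, each side as the set optimised it, each molecule on its own. The set assigned the saddle point to this reaction with a trained classifier and reports no path followed from it at a DFT level. Bond orders (Wiberg, IAO basis) and IAO charges are ours, at B3LYP-D3(BJ)/def2-SVP on the set's geometries.

B: Take the hydrogen to begin with. Where does it sit?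

A: The optimised saddle point has an H6-N6 distance of 1.22 Å at the transition state. On that distance: the forecast of 1.25 Å for H6-N6 came out 0.03 Å too long, which counts as a hit. On the other side of H6 stands a C4-H6 distance of 1.52 Å.

B: Now the carbon-carbon bond.

A: The calculation finds a C2-C3 distance of 2.44 Å. The forecast of 2.10 Å for C2-C3 came out 0.34 Å too short.

B: What do the bond orders say of the two breaking bonds?

A: Side by side, the bond order of C2-C3 at the transition state, 0.26, is smaller than that of H6-N6, 0.55.

B: How high is the saddle point?

A: For the reaction as a whole the data set has a reaction energy of 12.2 kcal/mol. The way back has a reverse barrier above the separate products that comes to 29.0 kcal/mol. In the forward direction there is a barrier above the reactant that comes to 41.2 kcal/mol. As to that height, the blind forecast of 41.0 kcal/mol for the barrier came out 0.2 kcal/mol too low, which counts as a hit.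

B: How far has each bond come at the saddle point?

A: For the hydrogen's two bonds, C4-H6 stands at 36% of its change in bond order at the transition state, and H6-N6 stands at 40% of its change in bond order. For the carbon skeleton, C2-C3 stands at 72% of its change in bond order. On average the three forming and breaking bonds stand at 49% of their change in bond order.

B: And the position of the transition state?

A: Here the blind forecast that the transition state would be late does not hold: the saddle point is central.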